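In the diene `FC(F)(F)[C:8]([CH:9]=[CH2:1])=[CH2:2]` the trifluoromethyl group sits on C8, an inner carbon of the four-carbon chain, next to the methylene end C2. The other methylene end, C1, is bonded to C9, which carries only a hydrogen. In the alkyne `N#C[C:6]#[C:7]C#N` each of the two reacting carbons, C6 and C7, bears a cyano group. The product `N#C[C:6]1=[C:7](C#N)[CH2:2][C:8](C(F)(F)F)=[CH:9][CH2:1]1` shows what has to happen. C1-C6 forms and C2-C7 forms, so a six-membered carbocycle closes. C1-C9 drops to a single bond, C8-C2 drops to a single bond, and C9-C8 rises to a double bond. The triple bond between the alkyne carbons is drawn as a double bond in the product, still flanked by both cyano groups.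

At the saddle point the reacting atoms form a ring of six atoms. This saddle point and the minima on both sides were optimised at B3LYP-D3(BJ)/def2-SVP in the gas phase; the two further levels are single points on those geometries. How high is the barrier, and by how much does the number differ when the level is changed?

On conventions, energies are given in electronic energy at B3LYP-D3(BJ)/def2-SVP in the gas phase, unless something else is named, and a barrier is counted from the separated molecules. Two changes of level start from the geometry's own. For the first, set against B3LYP-D3(BJ)/def2-SVP, PBE0-D3(BJ)/def2-SVP//B3LYP-D3(BJ)/def2-SVP lowers the barrier, counted from the separated molecules, by 1.8 kcal/mol, both in electronic energy in the gas phase. For the second, set against B3LYP-D3(BJ)/def2-SVP, ωB97X-D/def2-SVP//B3LYP-D3(BJ)/def2-SVP raises the barrier, counted from the separated molecules, by 3.5 kcal/mol, both in electronic energy in the gas phase. As for the heights themselves, the barrier in electronic energy above the separated molecules in the gas phase, always with the saddle point and the minima on both sides as optimised at B3LYP-D3(BJ)/def2-SVP, comes to 12.1 kcal/mol at B3LYP-D3(BJ)/def2-SVP, 10.2 kcal/mol at PBE0-D3(BJ)/def2-SVP and 15.6 kcal/mol at ωB97X-D/def2-SVP.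

The reaction energy is the remaining question, taken in the same order of levels. The geometry's own level yields a reaction energy of -68.9 kcal/mol in electronic energy between the separate, relaxed molecules of the two sides at B3LYP-D3(BJ)/def2-SVP in the gas phase. The first single-point level has a reaction energy of -80.1 kcal/mol in electronic energy between the separate, relaxed molecules of the two sides at PBE0-D3(BJ)/def2-SVP//B3LYP-D3(BJ)/def2-SVP in the gas phase. The second single-point level comes to a reaction energy of -77.8 kcal/mol in electronic energy between the separate, relaxed molecules of the two sides at ωB97X-D/def2-SVP//B3LYP-D3(BJ)/def2-SVP in the gas phase. Outside that comparison, ωB97M-V/def2-TZVP, which benchmarks usually find more accurate, gives this step a barrier of 16.3 kcal/mol and a reaction energy of -72.3 kcal/mol on the same geometries.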